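The question: in the reaction `C/[N:6]=[CH:3]/[CH:5]=[CH:7]\[O:1][C:9](=O)c1ccc(C(F)(F)F)cc1>>C[N:6](/[CH:3]=[CH:5]\[CH:7]=[O:1])[C:9](=O)c1ccc(C(F)(F)F)cc1`, which bonds change between which atoms, and how is the barrier of this step to be read for a further reaction of its class?

As drawn, the acyl carbon C9 sits on O1, and N6 carries a methyl group. The step drawn here, read from left to right, is a 1,5-shift of an acyl group from oxygen to nitrogen.

The reactant holds an imine and an enol ester in one molecule. Its chain of reacting atoms runs from N6 to O1: N6 is double-bonded to C3, C3 is single-bonded to C5, C5 is double-bonded to C7, and C7 is single-bonded to O1. Each of C3, C5 and C7 bears one hydrogen and no other substituent. Besides O1, C9 is bonded to its own carbonyl oxygen and to a benzene ring, and that ring has a trifluoromethyl group para to C9. The carbonyl oxygen, the benzene ring and the trifluoromethyl group stay bonded as they are on both sides of the reaction. The double bond between C5 and C7 is drawn with C3 and O1 cis, and the double bond between N6 and C3 is drawn with the methyl group and C5 trans.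

The acyl carbon changes its partner: N6-C9 forms and O1-C9 breaks. The four bonds of the chain all change their order in the same step. N6-C3 drops to a single bond, C3-C5 rises to a double bond, C5-C7 drops to a single bond, and C7-O1 rises to a double bond.

The product is an isomer of the reactant with two new functions. N6 is now an amide nitrogen bearing three carbons: the methyl group, C3 and C9. The other end of the chain is an aldehyde group, and its carbon C7 is joined to the new double bond, which is drawn with N6 and C7 cis.

Both barriers count from the reactant at its lowest located minimum, at B3LYP-D3(BJ)/def2-SVP, with geometries and harmonic frequencies of that level, as an ideal gas at 298.15 K and 1 atm; in this class one molecule passes through the saddle point. A Gibbs free energy of activation adds to the electronic barrier the changes in zero-point energy, thermal enthalpy and, times minus the temperature, entropy. The barrier goes from 11.8 kcal/mol in electronic energy to 13.8 kcal/mol in free energy: by +2.0 kcal/mol. By itself the entropy term is +3.0 kcal/mol: on one molecule's way to the saddle point, translation and nearly all rotation stay as they were. 96 reactions of the class are counted: their median correction is +2.0 kcal/mol, and four of five run from +1.2 kcal/mol to +2.5 kcal/mol; here it lies inside that range. A margin of 0.8 kcal/mol around the electronic barrier plus 2.0 kcal/mol took in at least four in five of these reactions: keep it for a further reaction. For this reaction the sum is 13.8 kcal/mol, the computed barrier 13.8 kcal/mol: a gap of 0.0 kcal/mol, inside the margin.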